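`CCC[Si-:1](CCC)[S@H+:7]CC`

The bonds to be made and broken, Si1-H7 and S7-H7, can be read from `CCC[Si-:1](CCC)[S@H+:7]CC>>CCC[SiH:1](CCC)[S:7]CC`. The step drawn here, read from left to right, is a shift of a hydrogen from sulfur to silicon in the Lewis adduct of a silylene with a single thiol molecule, the second half of the insertion into the S-H bond, computed in the gas phase. The reactant, `CCC[Si-:1](CCC)[SH+:7]CC`, is one molecule that carries two formal charges of opposite sign on neighbouring atoms, joined by Si1-S7. Si1 bears the negative charge and holds two propyl chains and S7, three bonds in all as drawn. S7 bears the positive charge and holds Si1, an ethyl group and H7, also three bonds as drawn. H7 is the one hydrogen on either of these two atoms, and the drawing gives S7 a defined configuration, as a stereocentre. The product, `CCC[SiH:1](CCC)[S:7]CC`, is again one molecule, a neutral silane in which neither Si1 nor S7 carries a formal charge. On this side Si1-H7 is the new bond, between the silicon atom and the hydrogen that was bonded to sulfur in the reactant. S7-H7 is gone. As drawn, the loss of H7 removes the formal positive charge from S7, and the new bond to H7 removes the formal negative charge from Si1. Si1 now holds four bonds, with the former H7 as the fourth. S7 holds two, to Si1 and to the ethyl group, and its stereocentre is gone.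
The two reaction energies told here are taken between the reactant and the product, each at its lowest located minimum, as the product side's energy less the reactant side's; the class is one in which one molecule becomes another; everything here is at B3LYP-D3(BJ)/def2-SVP in the gas phase, the geometries and harmonic frequencies too. The correction of this step is +0.8 kcal/mol: its reaction energy is -53.1 kcal/mol in electronic energy and -52.3 kcal/mol with zero-point energy. Every vibration keeps some energy even at absolute zero, its zero-point energy, and the correction is the change of that energy; no molecule is gained or lost here, so the correction reflects stiffer or softer vibrations, not more or fewer of them. Across all classes, over 17,607 computed steps in which one molecule becomes another (none larger than 26 non-hydrogen atoms), the middle one of the corrections is 0.0 kcal/mol; four in five stay between -0.9 kcal/mol and +1.9 kcal/mol; where no class is known, the rule by the count of molecules adds nothing to the electronic reaction energy; keep a margin of 1.9 kcal/mol. Among 141 counted steps of this class the median correction is +0.8 kcal/mol; +0.7 kcal/mol to +1.0 kcal/mol holds four in five; this step's own correction lies inside that range. With the class known, add 0.8 kcal/mol to a further step's electronic reaction energy to get the one with zero-point energy, with a margin of 0.2 kcal/mol, and at least four in five of the counted corrections lie that near the median; what the margin covers is the correction's spread, not the error of a reaction energy. Worked on this step, the rule by the count of molecules keeps -53.1 kcal/mol; the calculation has -52.3 kcal/mol; the two lie 0.8 kcal/mol apart, inside the count's margin of 1.9 kcal/mol. With the class's median, -53.1 kcal/mol plus 0.8 kcal/mol, the estimate for this step, -52.3 kcal/mol, meets the computed value to the tenth; of the two the class's rule lands nearer.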